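The first reaction is `[CH-:2]=[NH2+:11].C=C=C(C)[CH3:6]>>C=C=C(C)[CH2:6][CH2:2][NH2:11]`, and the second reaction is `C/[CH:8]=[CH:1]\C.[O:3]=[N:5][C:4]#[CH:12]>>C[CH:8]1[O:3][N:5]=[C:4]=[CH:12][CH:1]1C`. I read a scheme like these the way I read any scheme: what goes in, which bonds are made, which are lost, and what is in the flask at the end.

Start with the first reaction. Two molecules go in. One is `[CH-:2]=[NH2+:11]`, a partner of one carbon and one nitrogen. C2 carries one hydrogen and a formal minus charge, N11 carries two hydrogens and a formal plus charge, and a double bond joins them as drawn. The other is `C=C=C(C)[CH3:6]`, an allene: three carbons in a row with two double bonds, a methylene at one end and two methyl groups on the carbon at the other end. C6 is the carbon of one of those methyl groups, and H6 is one of its three hydrogens. The other methyl group carries no label.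

Now the changes. C6-H6 breaks. C2-H6 forms. C6-C2 forms. C2-N11 drops to a single bond. In plain words, C2 goes in between C6 and H6, and the hydrogen moves from one carbon to another. The hydrogens can be counted off the drawing. C2 starts with one and ends with two, its own and the former H6. C6 starts with three and ends with two. N11 keeps its two throughout.

The product is `C=C=C(C)[CH2:6][CH2:2][NH2:11]`, with both formal charges gone. It is a primary amine on a chain of two carbons, and that chain hangs from the allene where a methyl group used to be. The two double bonds of the allene, its methylene end and the unlabelled methyl group come through as they went in. What is there at the end that was not there at the start is a new carbon-carbon bond, an amino group on a saturated carbon, and a chain in place of a methyl group. At the transition state C2, C6 and H6 form a ring of three atoms, and N11 stands outside that ring, on a bond that changes as well.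

The level is ωB97M-V/def2-TZVP on geometries from B3LYP-D3(BJ)/def2-SVP in the gas phase throughout; each barrier is counted from the separated molecules. Temperature 298.15 K; zero-point and thermal terms from a frequency calculation at B3LYP-D3(BJ)/def2-SVP. The barrier of the first reaction, kind by kind, in kcal/mol: 21.2 (electronic energy), 20.5 (with zero-point energy), 19.9 (enthalpy), 30.8 (free energy, harmonic, 1 atm), 29.4 (free energy, low modes after Grimme, 1 M).

Turn to the second reaction. Here too two molecules go in. One is `C/[CH:8]=[CH:1]\C`, a butene with a methyl group on each carbon of its double bond, the two methyl groups cis as drawn. C8 and C1 are the carbons of that double bond, and each carries one hydrogen. The other is `[O:3]=[N:5][C:4]#[CH:12]`, a chain of four atoms: O3 on N5 as a nitroso group, N5 on C4 by a single bond, and C4 on C12 by a triple bond, with one hydrogen on C12 at the end of the chain. Neither molecule carries a formal charge.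

Two bonds form here, C1-C12 and C8-O3. They tie the two ends of the four-atom chain to the two carbons of the butene. C1-C8 drops to a single bond. N5-O3 drops to a single bond. N5-C4 rises to a double bond. C4-C12 drops to a double bond. Nothing breaks in this drawing: each of those four bonds is still there at the end, with a new order. The hydrogens stay put, one each on C8, C1 and C12, and the methyl groups stay on C8 and C1.

The product is `C[CH:8]1[O:3][N:5]=[C:4]=[CH:12][CH:1]1C`, a ring of six atoms running C8, O3, N5, C4, C12, C1. Oxygen and nitrogen are neighbours in the ring, C4 sits between two double bonds, one to N5 and one to C12, and the two methyl groups stand on neighbouring ring carbons. The ring itself is what is new at the end, closed by a carbon-oxygen bond and a carbon-carbon bond. At the transition state the reacting atoms form a ring of six atoms.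

From electronic energy to free energy, the second reaction's barrier in kcal/mol reads 19.2 (electronic energy), 20.7 (zero-point energy added), 19.9 (enthalpy), 32.5 (free energy, harmonic, 1 atm), 30.9 (free energy, low modes after Grimme, 1 M).

Now the two drawings next to each other. The first reaction ends in an open chain, the second reaction in a ring. The first reaction makes one new carbon-carbon bond and one new bond to hydrogen, both at the same carbon. The second reaction makes one new carbon-carbon bond and one new carbon-oxygen bond, at different atoms. The first reaction has a bond that breaks, and its small ring at the transition state leaves a changing bond outside; the second reaction has all its reacting atoms in the ring. Formal charges appear in one starting molecule of the first reaction alone. Counting bonds to hydrogen on the left of each drawing gives three on the carbon-nitrogen partner and eight on the allene in the first reaction, and eight on the butene and one on the nitroso chain in the second. In the first reaction one hydrogen changes carbon; in the second every hydrogen stays where it started. Each drawing closes up two separate molecules into one product, with every atom on the left found again on the right.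

Moving the standard state from 1 atm to 1 M lowers both free-energy barriers by 1.9 kcal/mol at 298.15 K (RT ln 24.46): in each reaction two molecules become one saddle point. What is left of the last step once the standard state is set aside, about +0.5 in the first reaction and about +0.4 kcal/mol in the second, is the low modes' treatment after Grimme.

Side by side, in the first reaction a hydrogen is among the atoms whose bonds form or break, in the second reaction none is; both start from two molecules and end as one; the two are paired because their electronic barriers lie within 5.0 kcal/mol, their heavy atoms within three, they share no molecule and are not of one class. In electronic energy the first reaction's barrier is the higher by 2.0 kcal/mol; in free energy (low modes after Grimme, 1 M) the second reaction's is, by 1.5 kcal/mol: the order has turned round. Zero-point energy changes the first reaction's barrier less the second's by -2.2, the step to enthalpy by +0.2, the step to free energy by -1.7 and the last step by +0.2 kcal/mol: -3.5 kcal/mol in all, from +2.0 kcal/mol in electronic energy to -1.5 kcal/mol in free energy (low modes after Grimme, 1 M); a plus raises the first reaction's barrier against the second's. Of the four steps zero-point energy moves the gap most; in 57 of every 100 pairs of this kind (a hydrogen at the changing bonds in one reaction alone; both from two molecules to one) drawn as this one is, computed alike, in which one step leads at all, the same step leads. Adding zero-point energy moves the first reaction's barrier by -0.7 and the second reaction's by +1.5 kcal/mol: the first reaction's step is the lower by 2.2 kcal/mol.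

C6-H6, the bond that breaks, sits on a methyl group of the allene as drawn, at the carbon that then bonds to C2. In the calculation, above 2,500 cm-1 the first reaction has eleven modes in the two separate molecules and ten at the saddle point, the second nine and nine; in both the first count equals the number of bonds to hydrogen atoms; the first reaction has one such mode fewer at its saddle point and one bond to hydrogen that breaks, C6-H6; the second reaction has none fewer and none that breaks.

Taking both drawings, with the stretches of the bonds to hydrogen on one side and everything else on the other, of the two zero-point steps the modes above 2,500 cm-1 give -3.7 in the first reaction and +0.1 kcal/mol in the second, 3.8 kcal/mol apart, the lower in the first reaction; all other modes together give +3.0 in the first and +1.4 kcal/mol in the second.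

For our pair, the allene reaction beside the butene reaction, as in 67 of 100 pairs of this kind, the reaction with a hydrogen among the atoms whose bonds form or break has the lower zero-point step; this share is counted over all pairs of the kind, and asks only which zero-point step is the lower. The modes above 2,500 cm-1 are the stretches of the bonds to hydrogen; in the first reaction the hydrogen whose bond breaks has no such stretch at the saddle point, and that stretch's zero-point energy comes off the barrier; all other modes together take back 1.6 kcal/mol of the 3.8 kcal/mol that the modes above 2,500 cm-1 put between the two zero-point steps.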